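`COc1ccc(/[N:4]=[CH:7]/[CH:8]=[C:6](C)[CH3:5])cc1>>COc1ccc([NH:4]/[CH:7]=[CH:8]\[C:6](C)=[CH2:5])cc1`

`C[C:6]([CH3:5])=[CH:8]/[CH:7]=[N:4]/c1cccc(Cl)c1>>C[C:6](=[CH2:5])/[CH:8]=[CH:7]\[NH:4]c1cccc(Cl)c1`

Taken from left to right as drawn, each of the two reactions is a [1,5] sigmatropic shift of hydrogen from a methyl group, cis to the imine carbon and facing the lone pair of nitrogen, to the nitrogen of a 1-azadiene, giving a dienamine.

Both reactions change bonds along the same chain of named atoms, N4, C7, C8, C6 and C5, and both involve the same hydrogen, H5. On the left-hand side of each stands an imine: C7 is the imine carbon, C8 links it to C6, and C6 carries two methyl groups, one of which is C5. On the right-hand side of each stands a dienamine, with C5 as its methylene end. H5-N4 forms and H5-C5 breaks. C5-C6 and C8-C7 each rise to a double bond. C6-C8 and C7-N4 each drop to a single bond. The one group that is changed is the aryl group on N4. In the 4-methoxyphenyl member it is a benzene ring with a methoxy group para to the ring carbon bonded to N4; in the 3-chlorophenyl member it is a benzene ring with a chlorine atom meta to that carbon. On both sides of both reactions the ring is bonded directly to N4, an atom whose bonds change, and the methoxy group and the chlorine atom are each separated from N4 by ring carbons.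

For both members the reaction energy is taken between the reactant and the product, each at its lowest located minimum, right-hand side less left-hand side; two reaction energies within 1.0 kcal/mol of each other are too close to call; otherwise the more negative one is named as the lower; only the kind of energy changes; level and medium stay B3LYP-D3(BJ)/def2-SVP and the gas phase; reactants and products keep the structures optimised at B3LYP-D3(BJ)/def2-SVP, where their harmonic frequencies are computed as well; free energy is meant at 298.15 K, with each molecule as an ideal gas at 1 atm. For the reaction energy in electronic energy the calculation returns 2.7 kcal/mol for the 4-methoxyphenyl member and 1.5 kcal/mol for the 3-chlorophenyl member: a difference of 1.2 kcal/mol, and the 3-chlorophenyl member lies lower. In free energy the 4-methoxyphenyl member shows a reaction energy of 3.8 kcal/mol, the 3-chlorophenyl member one of 3.0 kcal/mol; neither is named as the lower, since 0.8 kcal/mol is too close to call. The difference, the 3-chlorophenyl member's reaction energy less the 4-methoxyphenyl member's, is itself a reaction energy: that of a formal exchange, the 3-chlorophenyl member's reaction run forwards and the 4-methoxyphenyl member's run backwards. The shifts from electronic energy to free energy are +1.1 kcal/mol (the 4-methoxyphenyl member) and +1.5 kcal/mol (the 3-chlorophenyl member); the difference between the two changes by 0.4 kcal/mol, from -1.2 kcal/mol to -0.8 kcal/mol. The count for this class covers 146 pairs built from 120 reactions: the median shift of a reaction energy is 1.1 kcal/mol in size, the median change of a difference 0.5 kcal/mol; eight in ten differences change by 0.9 kcal/mol or less; ranking is possible in electronic energy for 95 pairs: in free energy the ranking comes out the same in 80, opposite in none, too close to call in 15; the pairs counted for the class include this pair. In the case of one more pair from this class, take the difference as it stands in electronic energy and use that value in free energy: eight pairs out of ten stay within 0.9 kcal/mol; in 80 of the 95 ranked pairs the lower member stays the same; for a single reaction energy the median shift is 1.1 kcal/mol: at least twice a difference's 0.5 kcal/mol; agreement between the two settings is counted; the accuracy of the harmonic treatment is a separate matter. The rule, applied to this pair, misses by 0.4 kcal/mol, within the 0.9 kcal/mol allowed; and a ranking is possible in electronic energy (the 3-chlorophenyl member lower) but not in free energy.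

How often such an estimate holds was counted on some computed cases of the class; for further cases it may hold less often.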